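Study notes, one step. Start at the reactant end of the path, with the two partners still separate and every bond as drawn on the left: `CC[N+:2](=[CH2:3])[O-:8].C[C:4](C1OCCO1)=[CH2:6]>>CC[N:2]1[CH2:3][C@:4](C)(C2OCCO2)[CH2:6][O:8]1`. The step drawn here, read from left to right, is a 1,3-dipolar cycloaddition of a nitrone to an alkene.

Take the left partner, `[CH2:3]=[N+:2]([O-:8])CC`. N2 carries the ethyl group, a double bond to the methylene carbon C3, and a single bond to O8. The formal charges are plus on N2 and minus on O8. The other partner is `[CH2:6]=[C:4](C)C1OCCO1`. C4 carries a methyl group and a five-membered ring with two oxygens in it, and a double bond joins C4 to the methylene carbon C6.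

Now the right-hand side, `CC[N:2]1[CH2:3][C@:4](C)(C2OCCO2)[CH2:6][O:8]1`. Two bonds form: C3-C4 and O8-C6. Read along the new ring: N2, C3, C4, C6, O8 and back to N2, five atoms. C3-N2 drops to a single bond, and C4-C6 drops to a single bond. C4 now has four carbon neighbours: C3, C6, the methyl carbon and the carbon of the oxygen-containing ring. N2 and O8 carry no formal charge on this side. At the transition state the reacting atoms form a ring of five atoms, and it is the endo one, with methyl as the reference group.

Convention for these notes: energies are given in electronic energy at B3LYP-D3(BJ)/def2-SVP in the gas phase and a barrier is counted from the complex of the two partners, unless something else is named. For the bonds, by bond order is meant the Wiberg bond order in the IAO basis.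

Look at the atom pairs C3-C4 and O8-C6: at 24% of the stretch of the path in which the bonds change, the electronic energy at B3LYP-D3(BJ)/def2-SVP in the gas phase is 12.7 kcal/mol above the complex of the two partners, with C3-C4 at 2.51 Å (bond order 0.11), O8-C6 at 2.36 Å (0.13).

Where does the transition state lie? The transition state is reached at 52% of the stretch of the path in which the bonds change.

How high does the transition state stand? The climb comes out as an 18.6 kcal/mol barrier at B3LYP-D3(BJ)/def2-SVP in the gas phase, in electronic energy, above the complex of the two partners. Beside it stands a 20.9 kcal/mol barrier at ωB97M-V/def2-TZVP//B3LYP-D3(BJ)/def2-SVP in the gas phase, in electronic energy, above the complex of the two partners.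

Is this transition state early, central or late? At the transition state the two forming bonds stand, on average, at 41% of their change in bond order; under 40% counts as early and over 60% as late, so it is central; the per cent of the stretch measures something else, the place on the way. The path has a single stage.

Back to C3-C4 and O8-C6: at 74% of the stretch of the path in which the bonds change, the electronic energy at B3LYP-D3(BJ)/def2-SVP in the gas phase is 10.9 kcal/mol above the complex of the two partners, with C3-C4 at 1.86 Å (bond order 0.73), O8-C6 at 1.87 Å (0.66).

From the point at 74% of that stretch the energy has 30.3 kcal/mol yet to fall to the minimum at the product end of the path. The whole path carries a reaction energy of -19.4 kcal/mol at B3LYP-D3(BJ)/def2-SVP in the gas phase, in electronic energy, between the minima at the two ends of the path.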